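Look at the board with me; here is today's case: `C=C/[CH:5]=[C:9](C(C)(C)C)\[CH:3]=[CH:8]/[CH3:6]>>C=C[CH2:5]/[C:9](C(C)(C)C)=[CH:3]\[CH:8]=[CH2:6]`.

On seeing these structures, the forecaster pictured a hydrogen travelling along one chain of carbons. It reasoned that H6 would pass from C6 to C5 across C8, C3 and C9 in a single cyclic array. As drawn, from left to right, this step is a [1,5]-sigmatropic hydrogen shift.

Now read the drawing for yourself. Which bonds must change? H6-C6 breaks and H6-C5 forms. C6-C8 and C3-C9 rise to double bonds, while C8-C3 and C9-C5 drop to single bonds. A tert-butyl group stands on C9 on both sides of the arrow, and a vinyl group stands on C5. In the product, C5 is a saturated carbon that carries the former H6 and that vinyl group.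

What would you make of the energy with nothing but this drawing? The forecaster reasoned that the step would give up one unit of conjugation. It also reasoned that an internal alkene would be traded for a terminal one. The forecaster concluded that the step would run somewhat uphill.

And the barrier? The forecaster assumed the barrier of the unsubstituted parent as its baseline. It expected the vinyl group on C5 to offer some delocalization at that carbon. It expected the tert-butyl group on C9 to add a cost to flattening the cyclic array. The forecaster concluded that these two effects would roughly cancel, which would leave the estimate near the parent's value.

Where should the saddle point stand on the path? An uphill step should place it a little toward the product. The forecaster inferred that the forming H6-C5 bond would be somewhat shorter than the breaking H6-C6 bond. It expected both bonds to be well stretched. The forecaster judged that this asymmetry would be mild, and it concluded that the transition state would be central.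

Now you turn to the calculation. The setting, unless another is named: enthalpy, ωB97M-V/def2-TZVP//B3LYP-D3(BJ)/def2-SVP, the gas phase, with a barrier measured from the reactant at its lowest located minimum.

What separates the two ends of the step? For them the calculation gives a 4.6 kcal/mol reaction energy between the reactant and the product, each at its lowest located minimum, in enthalpy at ωB97M-V/def2-TZVP//B3LYP-D3(BJ)/def2-SVP in the gas phase.

How high is the pass between them? One set of structures, the saddle point and the minima on both sides as optimised at B3LYP-D3(BJ)/def2-SVP, gives a barrier in enthalpy above the reactant at its lowest located minimum in the gas phase of 35.3 kcal/mol at B3LYP-D3(BJ)/def2-SVP, 38.4 kcal/mol at B3LYP/6-31G(d), 36.8 kcal/mol at B3LYP-D3(BJ)/6-31G(d), 37.3 kcal/mol at ωB97X-D/def2-SVP and 39.2 kcal/mol at ωB97M-V/def2-TZVP. The blind forecast of 34.0 kcal/mol for the barrier in enthalpy above the reactant at its lowest located minimum at ωB97M-V/def2-TZVP//B3LYP-D3(BJ)/def2-SVP in the gas phase lies 5.2 kcal/mol under the calculated value.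

Next, follow the migrating hydrogen. On the breaking side you begin with H6-C6 measuring 1.10 Å at the reactant end of the path, and the optimised saddle point has H6-C6 measuring 1.41 Å at the transition state. The forecast of 1.46 Å for H6-C6 is 0.05 Å longer than the calculated value and counts as a hit.

Cross now to the forming side, where the saddle point shows H6-C5 measuring 1.47 Å. The forecast of 1.40 Å for H6-C5 is 0.07 Å shorter than the calculated value and counts as a hit. At the other end of the path you find H6-C5 measuring 1.11 Å at the product end of the path. Put the two bonds side by side: H6-C6 at the transition state, 1.41 Å, is shorter than H6-C5, 1.47 Å. The forecast that the forming H6-C5 bond would be the shorter one does not hold.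

How far has each bond come? The charges are IAO charges and the bond orders are of Wiberg's kind, in the IAO basis, at B3LYP-D3(BJ)/def2-SVP. Around the hydrogen, the saddle point has an H6-C5 bond order of 0.42 at the transition state and an H6-C6 bond order of 0.48. Along the carbon chain it has a C6-C8 bond order of 1.42 and a C3-C9 bond order of 1.50. The remaining two chain bonds stand at a C8-C3 bond order of 1.39 and a C9-C5 bond order of 1.27.

What about the charges? For the migrating atom you have a charge of 0.14 e on H6 at the reactant end of the path and a charge of 0.14 e on H6 at the transition state. The carbon it leaves has a charge of -0.39 e on C6 at the reactant end of the path and a charge of -0.35 e on C6 at the transition state. The carbon it reaches has a charge of -0.17 e on C5 at the reactant end of the path and a charge of -0.22 e on C5 at the transition state.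

Now turn the bond orders into progress. H6-C5 stands at 46% of its change in bond order, and H6-C6 stands at 51% of its change in bond order. On average the two forming and breaking bonds stand at 48% of their change in bond order, and the calculation reports a synchronicity of 0.95 at the transition state. At the transition state, H6-C6 and H6-C5 are about equally far along. Along the path H6-C6 and H6-C5 change together, and along the path the bonds change in one stage.

Where on the path does the saddle point stand? The blind forecast that the transition state would be central holds: the transition state is central.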